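`Clc1cccc([C:2](=[CH2:5])[N-:3][N+:6]#[C:4]c2ccccc2)c1`

Which bonds are made and broken between the labelled atoms C2, N3, N6, C4 and C5 in `Clc1cccc([C:2](=[CH2:5])[N-:3][N+:6]#[C:4]c2ccccc2)c1>>Clc1cccc([C:2]2=[N:3][N:6]=[C:4](c3ccccc3)[CH2:5]2)c1`?

As drawn, from left to right, this step is a 1,5-electrocyclisation of an N-vinyl nitrile imine.

What is the molecule on the left? It is an open chain of five atoms, C5, C2, N3, N6 and C4, with two formal charges: minus on N3 and plus on N6. C5 is joined to C2 by a double bond, N3 stands between C2 and N6 with a single bond to each, and N6 is joined to C4 by a triple bond.

What is the molecule on the right? It is a neutral compound with a new five-membered ring and no formal charge on any atom. The ring runs from C2 through N3, N6 and C4 to C5 and back to C2, with double bonds at C2 to N3 and at N6 to C4.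

Which bonds change? The new bond is C4-C5, and it joins the two ends of the chain. No pair of atoms bonded on the left stands apart on the right. The drawn orders shift instead: C2-C5 drops to a single bond, N3-C2 rises to a double bond, and C4-N6 drops from a triple to a double bond.

What sits at the reacting atoms? C5 carries two hydrogens on both sides and is the ring's methylene carbon in the product. C4 bears an unsubstituted phenyl ring. C2 bears a phenyl ring with a chlorine meta to the point of attachment.

Both levels are run on one set of geometries, from B3LYP-D3(BJ)/def2-SVP; the comparison is of electronic energies in the gas phase; reaction energies are differences between the reactant and the product, each at its lowest located minimum.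

For this step the calculation gives a reaction energy of -40.1 kcal/mol at B3LYP/def2-SVP and of -42.0 kcal/mol at B3LYP-D3(BJ)/def2-SVP: a shift of -1.9 kcal/mol.

For this class (133 counted steps), the same change of level shifts the reaction energy by -1.5 kcal/mol in the median, by -2.1 kcal/mol to -0.7 kcal/mol in eight of ten; among those counted, this step lies inside that span.

With a further step of this class in hand, the estimate of the reaction energy at B3LYP-D3(BJ)/def2-SVP is the value at B3LYP/def2-SVP less 1.5 kcal/mol, with a margin of 0.8 kcal/mol, as far as that span reaches from the median; the margin tells how well the one level can stand in for the other in this class, not how accurate either is.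

On this step: -40.1 kcal/mol less 1.5 kcal/mol gives -41.6 kcal/mol; the value computed at B3LYP-D3(BJ)/def2-SVP is -42.0 kcal/mol, a gap of 0.4 kcal/mol, inside the margin. This step's reaction energy is better taken from ωB97M-V/def2-TZVP, which on the same geometries gives -52.4 kcal/mol.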